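`FC(F)(F)[C:1]1=[C:3](C(F)(F)F)[C@@H:9]2O[C@H:6]1[CH:5]=[CH:4]2`

A: Each of C1 and C3 carries a trifluoromethyl group, and a double bond joins the two. C1 is bonded to C6 and C3 to C9. Both C6 and C9 hold the bridging oxygen, and C4 and C5, joined by a double bond of their own, link C9 to C6.

B: Write the step out for me.

A: The step is `FC(F)(F)[C:1]1=[C:3](C(F)(F)F)[C@@H:9]2O[C@H:6]1[CH:5]=[CH:4]2>>FC(F)(F)[C:1]#[C:3]C(F)(F)F.o1[cH:9][cH:4][cH:5][cH:6]1`.

B: Which bonds go?

A: C9-C3 and C6-C1 break. C1 and C3 leave as the alkyne, joined by a triple bond, and C4, C5, C6, C9 and the oxygen remain as the furan ring. As drawn, from left to right, this step is a retro-Diels-Alder loss of an alkyne from a 7-oxanorbornadiene to a furan.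

B: What would one expect from these structures alone?

A: The forecaster reasoned that the two breaking bonds were mirror images of each other, so that neither should run ahead. It expected both bonds to loosen together, in a single concerted stage through one transition state. The forecaster judged the fragmentation to be uphill in electronic energy, so the transition state should lie toward the product side and be late. The forecaster reasoned that the furan ring taking shape at the transition state should keep the barrier from going higher, and it guessed a figure for that barrier.

B: Then take the path from the reactant end. Which conventions apply?

A: Unless something else is named, an energy here is an electronic energy at B3LYP-D3(BJ)/def2-SVP in the gas phase, and a barrier is counted from the minimum at the reactant end of the path. Also, the bond orders are of Wiberg's kind, in the IAO basis.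

B: What do C9-C3 and C6-C1 look like on the way up?

A: 3% into the stretch of the path in which the bonds change, the electronic energy at B3LYP-D3(BJ)/def2-SVP in the gas phase stands at 9.2 kcal/mol above the minimum at the reactant end of the path; C9-C3 is 1.66 Å long (bond order 0.88), C6-C1 is 1.66 Å long (0.88).

B: Where does the transition state lie?

A: The transition state lies at 44% of the stretch of the path in which the bonds change. The blind forecast that the transition state would be late holds: judged by how far the bond changes have come at the transition state, 62% on average (under 40% early, over 60% late), the transition state is late; the per cent of the stretch says where it lies on the way, which is another measure.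

B: How high is it?

A: The calculation gives a barrier of 37.9 kcal/mol in electronic energy above the minimum at the reactant end of the path at ωB97M-V/def2-TZVP//B3LYP-D3(BJ)/def2-SVP in the gas phase. Beside it stands a barrier of 32.3 kcal/mol in electronic energy above the minimum at the reactant end of the path at B3LYP-D3(BJ)/def2-SVP in the gas phase. The blind forecast of 31.0 kcal/mol for the barrier in electronic energy above the minimum at the reactant end of the path at B3LYP-D3(BJ)/def2-SVP in the gas phase came out 1.3 kcal/mol too low, which counts as a hit.

B: Do C9-C3 and C6-C1 change together or one after the other?

A: The blind forecast that the two bonds would change together along the path holds: along the path C6-C1 and C9-C3 change together. At the transition state, C6-C1 and C9-C3 are about equally far along.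

B: How many stages does the path have?

A: The blind forecast that the path would run in one stage holds: the path runs in one stage.

B: And C9-C3 and C6-C1 beyond the transition state?

A: 77% into the stretch of the path in which the bonds change, the electronic energy at B3LYP-D3(BJ)/def2-SVP in the gas phase stands at 26.2 kcal/mol above the minimum at the reactant end of the path; C9-C3 is 2.54 Å long (bond order 0.10), C6-C1 is 2.54 Å long (0.10). At 77% of that stretch the path is not yet at its end: the energy there lies 9.9 kcal/mol above the minimum at the product end of the path. The whole step carries a 16.3 kcal/mol reaction energy in electronic energy between the minima at the two ends of the path at B3LYP-D3(BJ)/def2-SVP in the gas phase.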